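The ring in which the bonds change at the saddle point of `C[C:5](C)=[S+:2][O-:4].C[C:9]#[C:1]c1ccc(Br)cc1>>C[C:5]1(C)[S:2][O:4][C:9](C)=[C:1]1c1ccc(Br)cc1` has five atoms: C5, S2, O4, C9 and C1. As drawn, from left to right, this step is a 1,3-dipolar cycloaddition of a sulfine (a thiocarbonyl oxide) to an alkyne. In `C[C:5](C)=[S+:2][O-:4]`, C5 carries two methyl groups and is drawn with a double bond to S2; S2 bears the formal positive charge, and O4, bonded to S2, bears the formal negative charge. In `C[C:9]#[C:1]c1ccc(Br)cc1`, the triple bond joins C9, which carries a methyl group, to C1, which carries the para-bromophenyl ring. Reading across the arrow, two bonds form, C5-C1 and O4-C9. C5-S2 drops to a single bond, and C1-C9, a triple bond on the left, is a double bond on the right. The product `C[C:9]1=[C:1](c2ccc(Br)cc2)[C:5](C)(C)[S:2][O:4]1` is a five-membered ring with sulfur and oxygen as neighbours and both methyl groups still on C5.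

The saddle point and the minima on both sides were optimised at B3LYP-D3(BJ)/def2-SVP; every other level discussed here is a single point on those geometries. How high is the barrier at the geometry's own level, and how far does that number differ at the other levels? What does the reaction energy come to at each of them?

The level is B3LYP-D3(BJ)/def2-SVP in the gas phase and the energies are given in electronic energy, unless something else is named; a barrier is counted from the complex of the two partners. For its own geometries, the calculation assigns this step a barrier in electronic energy above the complex of the two partners at B3LYP-D3(BJ)/def2-SVP in the gas phase that comes to 23.9 kcal/mol. The overall change appears as a reaction energy of -44.5 kcal/mol in electronic energy between the minima at the two ends of the path at B3LYP-D3(BJ)/def2-SVP in the gas phase.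

Next comes ωB97M-V/def2-TZVP, applied to those same structures. Here the step has a barrier in electronic energy above the complex of the two partners at ωB97M-V/def2-TZVP//B3LYP-D3(BJ)/def2-SVP in the gas phase that comes to 31.1 kcal/mol. The overall change now stands as a reaction energy of -38.6 kcal/mol in electronic energy between the minima at the two ends of the path at ωB97M-V/def2-TZVP//B3LYP-D3(BJ)/def2-SVP in the gas phase. Set against the geometry's own level, in electronic energy in the gas phase, the change from B3LYP-D3(BJ)/def2-SVP to ωB97M-V/def2-TZVP//B3LYP-D3(BJ)/def2-SVP raises the barrier, counted from the complex of the two partners, by 7.2 kcal/mol.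

A further single point on those structures remains. It assigns the step a barrier in electronic energy above the complex of the two partners at ωB97X-D/def2-TZVP//B3LYP-D3(BJ)/def2-SVP in the gas phase that comes to 33.9 kcal/mol. For the overall change it yields a reaction energy of -36.1 kcal/mol in electronic energy between the minima at the two ends of the path at ωB97X-D/def2-TZVP//B3LYP-D3(BJ)/def2-SVP in the gas phase. Against the geometry's own level once more, in electronic energy in the gas phase, the change from B3LYP-D3(BJ)/def2-SVP to ωB97X-D/def2-TZVP//B3LYP-D3(BJ)/def2-SVP raises the barrier, counted from the complex of the two partners, by 10.0 kcal/mol.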